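`C=C/[CH:6]=[N+:9](/C)[CH2-:5].CS[C:4]#[C:8]C`

The ring of atoms in which the bonds change has five members, C5, N9, C6, C8 and C4, and the reaction is drawn as `C=C/[CH:6]=[N+:9](/C)[CH2-:5].CS[C:4]#[C:8]C>>C=C[C@H:6]1[N:9](C)[CH2:5][C:4](SC)=[C:8]1C`. Three of those atoms come from the first molecule, a short charged chain. C6 carries one hydrogen and a vinyl group, and it is double-bonded to N9. N9 carries a positive charge and a methyl group, and the vinyl group and this methyl group lie trans across the double bond. C5, the other neighbour of N9, is a methylene end with a negative charge. The remaining two atoms are the ends of the triple bond in the second molecule, a small sulfide: C4 bears a methylthio group and C8 a methyl group. At the bench I read this as one ring closure with two new carbon-carbon bonds: C6-C8 forms and C5-C4 forms. C6-N9 drops to a single bond, and C8-C4 drops from a triple bond to a double bond. New in the product is a five-membered ring holding one nitrogen, with both formal charges gone and C6 now a stereocentre.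

33 reactions that we have computed ourselves make up a card (a summary in numbers, counted over reactions of one class) of this reaction's class: each is, as drawn, a 1,3-dipolar cycloaddition of an azomethine ylide to an alkyne; they all pair an azomethine ylide with ethyne or a disubstituted alkyne; for each the path counted is the one that takes the dipole in the form with the group on its substituted carbon end trans to its N-methyl group. Measured from the separated molecules, every barrier here is an electronic energy at ωB97M-V/def2-TZVP//B3LYP-D3(BJ)/def2-SVP in the gas phase. The barriers on the card centre on a median of 1.2 kcal/mol and, for eight of ten, stay between -4.0 kcal/mol and 3.3 kcal/mol. With each member left out in turn, the median of the others misses its barrier by 2.0 kcal/mol on the mean and comes within two kcal/mol for 58% of them. For this reaction the estimate, the median of the other members, is 1.2 kcal/mol. Computed, this reaction's barrier comes to -0.8 kcal/mol. The minus sign means that the saddle point lies below the separated molecules, which first bind to a complex. This barrier lies inside the span in which eight of ten of the card's barriers lie. The estimate is 2.0 kcal/mol too high; this miss is about as large as the card's mean error, 2.0 kcal/mol. For the two forming bonds the card keeps two counts: one of the shorter and one of the longer in each reaction; at the saddle point, in eight of ten of the card's reactions the shorter forming bond (C5-C4 here) measures between 2.28 Å and 2.46 Å; the card's estimate is 2.37 Å, the calculated length 2.37 Å; in eight of ten of the card's reactions the longer forming bond (C6-C8 here) measures between 2.49 Å and 2.73 Å; the card's estimate is 2.56 Å, the calculated length 2.59 Å.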